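`C=[C:7]([CH:5]=O)/[C:3](C)=[N:8]\N`

Make C5-N8, break C7-C5: those two bonds are the job in `C=[C:7]([CH:5]=O)/[C:3](C)=[N:8]\N>>C=[C:7]=[C:3](C)[N:8](N)[CH:5]=O`. In this step a carbon-nitrogen bond forms, a carbon-carbon bond breaks, a carbon-carbon single bond becomes a double bond and a carbon-nitrogen double bond becomes a single bond; the steps of its class, steps that start from one molecule, taken from a public data set and computed anew, all share this pattern of bonds between the same elements. In the steps of one class the same bonds change and the same ones share an atom; the members have at most 10 non-hydrogen atoms.

The reactant is an open chain with no ring as drawn. C3 carries a methyl group, a single bond to C7 and a double bond to N8, and N8 carries an amino group, giving a hydrazone at this end of the molecule. C7 is the branch point: it bears a terminal methylene group through a double bond, and it holds both C3 and the formyl carbon C5. C5 carries one hydrogen and a double bond to oxygen. N8 and C5 share no bond in the reactant; C3 and C7 stand between them. The formyl carbon C5 is the atom that changes partner: C7-C5 is lost and C5-N8 is the new bond. In the same step, C3-N8 drops to a single bond and C3-C7 rises to a double bond. At the saddle point, the reacting atoms C3, C7, C5 and N8 form a ring of four atoms. The product is an allene: C7 has double bonds to the methylene carbon and to C3, and N8 now bears the formyl group, the amino group and C3.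

The two barriers told here count from the minimum at the reactant end of the path; in this class one molecule passes through the saddle point; all at B3LYP-D3(BJ)/def2-SVP in the gas phase, the geometries and harmonic frequencies too. To the electronic barrier is added the change in zero-point energy, the energy that a molecule's vibrations keep even at absolute zero. A correction of -2.8 kcal/mol leads from this step's barrier of 73.1 kcal/mol in electronic energy to 70.3 kcal/mol with zero-point energy. Counted over 281 of the class's steps, the correction has a median of -2.1 kcal/mol; the middle four fifths reach from -3.2 kcal/mol to -1.4 kcal/mol; the step told here lies inside that range. A margin of 1.1 kcal/mol around the electronic barrier less 2.1 kcal/mol took in at least four in five of these steps: keep it for a further step. For this step the median correction gives 71.0 kcal/mol, the computed barrier 70.3 kcal/mol: a gap of 0.7 kcal/mol, inside the margin.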